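`COc1ccccc1[C:4]1=[C:1](C)[CH2:7][C:5](=[O:2])[CH2:6]1`

A methyl group is bonded to C1 and an aryl group to C4, the two ends of the ring double bond; the aryl group is a benzene ring with a methoxy group ortho to C4. C7 is a methylene carbon bonded to C1, and C6 is a methylene carbon bonded to C4. Both methylene carbons are bonded to the carbonyl carbon C5, which bears O2. The reaction as drawn is `COc1ccccc1[C:4]1=[C:1](C)[CH2:7][C:5](=[O:2])[CH2:6]1>>COc1ccccc1[C:4]([C:1](C)=[CH2:7])=[CH2:6].[C-:5]#[O+:2]`. The step drawn here, read from left to right, is a cheletropic loss of carbon monoxide from a cyclic ketone to a diene.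

The left side is one molecule, `COc1ccccc1[C:4]1=[C:1](C)[CH2:7][C:5](=[O:2])[CH2:6]1`, a cyclic ketone with five carbon atoms in its ring. The right side is two molecules. One is `[CH2:7]=[C:1](C)[C:4](=[CH2:6])c1ccccc1OC`, an open-chain diene with C1 and C4 as its inner carbons and C7 and C6 as its methylene ends. The other is `[C-:5]#[O+:2]`, carbon monoxide, made up of C5 and O2, with a formal negative charge on C5 and a formal positive charge on O2. Two bonds break, C7-C5 and C6-C5, and these are the two ring bonds at the carbonyl carbon. The right side shows no bond between atoms that are unconnected on the left. C7-C1 rises to a double bond, and C4-C6 rises to a double bond. C1-C4 drops to a single bond. C5-O2, drawn as a double bond on the left, is drawn as a triple bond on the right.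

The energies are electronic, in the gas phase; the geometries come from B3LYP-D3(BJ)/def2-SVP and stay the same at both levels; each reaction energy is taken between the separate, relaxed molecules of the two sides. From B3LYP-D3(BJ)/def2-SVP to ωB97M-V/def2-TZVP this step's reaction energy goes from 33.7 kcal/mol to 27.7 kcal/mol; that is a shift of -6.0 kcal/mol. Over 454 counted steps of this class, the shift has a median of -4.6 kcal/mol, eight of ten from -6.5 kcal/mol to -3.4 kcal/mol; this step is among those counted and lies inside that span. For a further step in this class, the reaction energy at ωB97M-V/def2-TZVP is estimated as the one at B3LYP-D3(BJ)/def2-SVP less 4.6 kcal/mol; 1.9 kcal/mol is the margin, as far as that span reaches from the median; that margin is on the change of level alone. For this step the rule yields 33.7 kcal/mol less 4.6 kcal/mol, that is 29.1 kcal/mol; the value computed at ωB97M-V/def2-TZVP is 27.7 kcal/mol, 1.4 kcal/mol away, inside the margin.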